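I start with the drawings. There is one diene, `[CH2:5]=[CH:4][CH:2]=[CH2:3]`, and there are two alkenes, `C/[CH:6]=[CH:7]/C=O` and `C/[CH:6]=[CH:7]/[N+](=O)[O-]`. I walk along the diene chain as C5, C4, C2, C3. The alkene carbons are C6 and C7. C6 bears a methyl group in both members. C7 bears the group that varies: a formyl group in one member, a nitro group in the other. Nothing else differs. The change sits directly on an atom that gains a bond.

Now I write down what must happen. C5-C6 forms. C3-C7 forms. C4-C2 rises to a double bond. C5-C4, C2-C3 and C6-C7 each drop to a single bond. The reacting atoms form a ring of six atoms at the transition state. Both paths are exo, and the formyl path is also s-cis.

How high is the barrier in each member? The forecaster reasoned from the structures alone that the barrier would depend on how strongly the group drains electron density from the C6-C7 double bond. It reasoned that such draining would lower the empty orbital that the diene donates into. The forecaster judged a nitro group to be a stronger acceptor than a formyl group. The forecaster expected the nitro member to have the lower barrier, and it guessed a size for the gap between the two.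

Energies are given in electronic energy at ωB97M-V/def2-TZVP//B3LYP-D3(BJ)/def2-SVP in the gas phase, unless something else is named, and a barrier is counted from the separated molecules. As to the direction, the blind forecast that the nitro member would have the lower barrier holds: the barrier in electronic energy above the separated molecules at ωB97M-V/def2-TZVP//B3LYP-D3(BJ)/def2-SVP in the gas phase for the nitro member, 17.6 kcal/mol, is lower than that for the formyl member, 19.7 kcal/mol. The blind forecast of 2.5 kcal/mol for the gap by which the nitro member would lie below the other, both barriers taken in electronic energy above the separated molecules at ωB97M-V/def2-TZVP//B3LYP-D3(BJ)/def2-SVP in the gas phase, came out 0.4 kcal/mol too large, which counts as a hit. Going from the nitro group to the formyl group on C7, the barrier in electronic energy above the separated molecules at ωB97M-V/def2-TZVP//B3LYP-D3(BJ)/def2-SVP in the gas phase of the formyl member lies 2.1 kcal/mol above that of the nitro member.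

Now the transition states. By bond order is meant the Wiberg bond order in the IAO basis, by charge the IAO charge, at B3LYP-D3(BJ)/def2-SVP. The varied group sits on C7. My next bond is C3-C7, the new bond at that very carbon. In the optimised structures, C3-C7 at the transition state of the nitro member, 2.40 Å, is shorter than that bond at the transition state of the formyl member, 2.49 Å. Then the other new bond, C5-C6, at the carbon with the methyl group. C5-C6 at the transition state of the formyl member, 2.07 Å, is shorter than that bond at the transition state of the nitro member, 2.13 Å.

I take each member by itself. C5-C6 at the transition state of the formyl member, 2.07 Å, is shorter than C3-C7, 2.49 Å. At the transition state of the formyl member, C5-C6 is further along than C3-C7. C5-C6 at the transition state of the nitro member, 2.13 Å, is shorter than C3-C7, 2.40 Å. Where on the path do the two saddle points sit? The transition state is early in both members.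

Now the charges, starting at the carbon with the varied group. The charge on C7 at the transition state of the formyl member, -0.21 e, is more negative than that at the transition state of the nitro member, -0.12 e. Three reacting carbons remain, and I check them in one go: the two members are about the same in the charge on C5, the charge on C3 and the charge on C6, all at the transition state.

Where does each step end? The reaction energy in electronic energy between the separate, relaxed molecules of the two sides at ωB97M-V/def2-TZVP//B3LYP-D3(BJ)/def2-SVP in the gas phase for the formyl member, -42.2 kcal/mol, is higher than that for the nitro member, -49.2 kcal/mol. I note a second pair of barriers from the calculation: the barrier in electronic energy above the separated molecules at B3LYP-D3(BJ)/def2-SVP in the gas phase for the nitro member, 10.9 kcal/mol, is lower than that for the formyl member, 12.9 kcal/mol.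

Does the C5-C6 distance at the transition state go along with the barrier in this pair?

In this pair the lower barrier in electronic energy above the separated molecules at ωB97M-V/def2-TZVP//B3LYP-D3(BJ)/def2-SVP in the gas phase goes with the longer C5-C6 distance at the transition state.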